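`CC(C)[CH2:4][C:1][O:2]C`

C1 is the carbene carbon: as drawn it has two neighbours, the methoxy group through O2, and C4. C4 carries two hydrogens, one of them H4, and an isopropyl group.

Written out, the reaction is `CC(C)[CH2:4][C:1][O:2]C>>CC(C)/[CH:4]=[CH:1]/[O:2]C`. As drawn, from left to right, this step is a 1,2-shift of hydrogen in a singlet carbene.

Reading the two sides against each other, H4 leaves C4 and lands on C1. H4-C1 forms, H4-C4 breaks, and C4-C1 rises to a double bond. The methoxy group stays on C1 and the isopropyl group stays on C4. The drawings settle which bonds change; the energy is what they leave open.

The saddle point and the minima on both sides were optimised at B3LYP-D3(BJ)/def2-SVP. Every other level here is a single point on those geometries. What I want to keep from this step: how high is the barrier for carrying H4 across from C4 to C1, and how far does that number differ from one level to another? And how much energy lies between the two sides at each level?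

Convention for these notes: barriers are counted from the reactant at its lowest located minimum; unless something else is named they are given in electronic energy, in the gas phase, at B3LYP-D3(BJ)/def2-SVP.

Shifts go down ahead of the barriers themselves, starting with the level that has a basis set of its own.
Set against B3LYP-D3(BJ)/def2-SVP, M06-2X/6-311+G(d,p)//B3LYP-D3(BJ)/def2-SVP moves the barrier, counted from the reactant at its lowest located minimum, by 0.4 kcal/mol, which counts as about the same, both in electronic energy in the gas phase. Next come the two levels that keep the basis set of the geometry's own level. Taking them in turn, set against B3LYP-D3(BJ)/def2-SVP, PBE0-D3(BJ)/def2-SVP//B3LYP-D3(BJ)/def2-SVP lowers the barrier, counted from the reactant at its lowest located minimum, by 2.2 kcal/mol, both in electronic energy in the gas phase. And for the other of the pair, set against B3LYP-D3(BJ)/def2-SVP, ωB97X-D/def2-SVP//B3LYP-D3(BJ)/def2-SVP moves the barrier, counted from the reactant at its lowest located minimum, by 0.1 kcal/mol, which counts as about the same, both in electronic energy in the gas phase.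

Now the heights themselves, for H4 on its way from C4 to C1, in the same order of levels. Keeping the structures of the saddle point and of the minima on both sides as B3LYP-D3(BJ)/def2-SVP gave them, the barrier in electronic energy above the reactant at its lowest located minimum in the gas phase is 20.7 kcal/mol at B3LYP-D3(BJ)/def2-SVP, 21.1 kcal/mol at M06-2X/6-311+G(d,p), 18.5 kcal/mol at PBE0-D3(BJ)/def2-SVP and 20.6 kcal/mol at ωB97X-D/def2-SVP.

The last question concerns the two ends of the step, the carbene on one side and the product with its new bond to H4 on the other. The step comes with a -50.3 kcal/mol reaction energy in electronic energy between the separate, relaxed molecules of the two sides at B3LYP-D3(BJ)/def2-SVP in the gas phase. In the same order as the barriers, the next value is a -48.6 kcal/mol reaction energy in electronic energy between the separate, relaxed molecules of the two sides at M06-2X/6-311+G(d,p)//B3LYP-D3(BJ)/def2-SVP in the gas phase. Then comes a -51.5 kcal/mol reaction energy in electronic energy between the separate, relaxed molecules of the two sides at PBE0-D3(BJ)/def2-SVP//B3LYP-D3(BJ)/def2-SVP in the gas phase. The list closes with a -49.8 kcal/mol reaction energy in electronic energy between the separate, relaxed molecules of the two sides at ωB97X-D/def2-SVP//B3LYP-D3(BJ)/def2-SVP in the gas phase.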